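The question is which bonds change in `COc1ccccc1[C:2]1=[CH:8][C@@H:5]([SiH3:6])[CH:1]=[CH:4]1>>COc1ccccc1[C:2]1=[CH:4][C@H:1]([SiH3:6])[CH:5]=[CH:8]1` and how high the barrier of that step stands.

Start with the groups on the reacting atoms. The ring of the reactant is a cyclopentadiene, five carbons as drawn. C5 is its one saturated carbon: it bears the silyl group and a hydrogen, and its ring neighbours are C8 and C1. C8 and C1 each bear one hydrogen. C8 is double-bonded to C2, and C2 bears the ortho-methoxyphenyl group. C1 is double-bonded to C4, a ring carbon with one hydrogen, and C4 is joined to C2 by a single bond. The aryl carbon C2 thus stands two ring bonds from C5 by way of C8, and three by way of C1 and C4.

Now read the product the same way. Silicon stands on C1, which is now the saturated carbon, and the double bonds of the ring are C4-C2 and C5-C8. C2 again bears the aryl group and stands two ring bonds from the silyl-bearing carbon, this time by way of C4. The connectivity of the product therefore repeats that of the reactant, and the two plain structures differ in handedness alone: they are mirror images, and the step turns one enantiomer into the other.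

The silyl group has to pass from C5 to its ring neighbour C1, so Si6-C5 breaks and Si6-C1 forms. The ring answers in the same step: C5-C8 rises to a double bond, C1-C4 drops to a single bond, C4-C2 rises to a double bond, and C2-C8 drops to a single bond. No hydrogen changes its carbon, and the methoxy group and the aryl ring keep all their bonds as drawn. What remains is the height of the barrier for this silyl shift.

Energies are electronic, at B3LYP-D3(BJ)/def2-SVP; the barrier is counted from the minimum at the reactant end of the path; each number in a solvent rests on single points at the gas-phase geometries and is set against the gas phase; 0.5 kcal/mol or less counts as about the same. For the passage of silicon from C5 to C1, the calculation gives a barrier of 14.8 kcal/mol in the gas phase. The conductor-like model lowers the barrier by 0.3 kcal/mol in acetonitrile and lowers it by 0.2 kcal/mol in toluene: both count as about the same as in the gas phase. SMD lowers the barrier by 0.2 kcal/mol in acetonitrile and leaves it unchanged to the tenth of a kcal/mol in toluene: both count as about the same as in the gas phase. Which of the two continuum models is used, the conductor-like one or SMD, moves the barrier by no more than 0.5 kcal/mol for either solvent. Charges are IAO charges. The labelled atoms are the five ring carbons C1, C2, C4, C5 and C8 and the silicon Si6, and at them Si6-C5 breaks, Si6-C1 forms, C5-C8 and C4-C2 rise to double bonds, and C1-C4 and C2-C8 drop to single bonds. The labelled atoms bear about as much charge, whatever its sign, at the transition state as at the reactant end of the path. Take 100 steps computed alike whose labelled atoms bear about as much charge, signs aside, at the transition state: acetonitrile in the conductor-like model lowers the barrier in 46 of them, leaves it about the same in 36 and raises it in 18; this step is among the 36 with about the same barrier; in SMD acetonitrile leaves this step's barrier about the same.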